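`CC(=O)OC[C:6]1=[C:4](C#N)[C@@H:7]2O[C@H:1]1[CH:5]=[CH:3]2`

A: Look at the drawing. C6 carries the acetoxymethyl group, C4 carries the cyano group, and those two atoms share a ring double bond. C1 and C7 are both bonded to the bridging oxygen. C1 is bonded to C6 and C7 to C4, and C3 and C5 hold the other ring double bond.

B: Write out both sides of the step.

A: Here it is: `CC(=O)OC[C:6]1=[C:4](C#N)[C@@H:7]2O[C@H:1]1[CH:5]=[CH:3]2>>CC(=O)OC[C:6]#[C:4]C#N.o1[cH:7][cH:3][cH:5][cH:1]1`. The step drawn here, read from left to right, is a retro-Diels-Alder loss of an alkyne from a 7-oxanorbornadiene to a furan.

B: Which bonds change?

A: C7-C4 and C1-C6 break. C7-C3 and C5-C1 each rise to a double bond, C3-C5 drops to a single bond, and C6-C4 rises to a triple bond.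

B: What would one expect from the structures alone?

A: The forecaster reasoned that losing two sigma bonds for two extra pi bonds would normally be strongly uphill. It expected the release of the bridged skeleton and the regained stabilisation of the furan to offset much of that cost. The reaction should still stay uphill on balance. The barrier should sit above the reaction energy by the forward barrier of furan adding to an activated alkyne, which the forecaster judged moderate.

B: Then fix the count. How high is the saddle point?

A: Unless something else is named, an energy here is an electronic energy at ωB97M-V/def2-TZVP on geometries from B3LYP-D3(BJ)/def2-SVP in the gas phase, and a barrier is counted from the reactant at its lowest located minimum. The calculation gives a barrier of 41.1 kcal/mol in electronic energy above the reactant at its lowest located minimum at ωB97M-V/def2-TZVP//B3LYP-D3(BJ)/def2-SVP in the gas phase. The blind forecast of 31.0 kcal/mol for the barrier in electronic energy above the reactant at its lowest located minimum at ωB97M-V/def2-TZVP//B3LYP-D3(BJ)/def2-SVP in the gas phase came out 10.1 kcal/mol too low.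

B: The path also has its own minimum at the reactant end. What does a count from there give?

A: That start yields a barrier of 41.1 kcal/mol in electronic energy above the minimum at the reactant end of the path at ωB97M-V/def2-TZVP//B3LYP-D3(BJ)/def2-SVP in the gas phase.

B: And on the same geometries, at other levels?

A: On the geometries optimised at B3LYP-D3(BJ)/def2-SVP, the saddle point's and those of the minima on both sides, the barrier in electronic energy above the reactant at its lowest located minimum in the gas phase comes to 32.8 kcal/mol at B3LYP-D3(BJ)/def2-SVP, 31.3 kcal/mol at B3LYP-D3(BJ)/def2-TZVP, 37.6 kcal/mol at PBE0-D3(BJ)/def2-TZVP, 40.3 kcal/mol at ωB97X-D/6-311+G(d,p) and 41.1 kcal/mol at ωB97M-V/def2-TZVP.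

B: Set each against the level of the geometry.

A: Going from B3LYP-D3(BJ)/def2-SVP to B3LYP-D3(BJ)/def2-TZVP//B3LYP-D3(BJ)/def2-SVP, in electronic energy in the gas phase, lowers the barrier, counted from the reactant at its lowest located minimum, by 1.5 kcal/mol. Next, going from B3LYP-D3(BJ)/def2-SVP to PBE0-D3(BJ)/def2-TZVP//B3LYP-D3(BJ)/def2-SVP, in electronic energy in the gas phase, raises the barrier, counted from the reactant at its lowest located minimum, by 4.8 kcal/mol. Then, going from B3LYP-D3(BJ)/def2-SVP to ωB97X-D/6-311+G(d,p)//B3LYP-D3(BJ)/def2-SVP, in electronic energy in the gas phase, raises the barrier, counted from the reactant at its lowest located minimum, by 7.5 kcal/mol.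

B: What about the continuum media?

A: Going from the gas phase to a conductor-like polarizable continuum model of acetonitrile at B3LYP-D3(BJ)/def2-SVP, in electronic energy, moves the barrier, counted from the reactant at its lowest located minimum, by 0.2 kcal/mol, which counts as about the same, and going from the gas phase to the SMD (solvation model based on density) continuum model of acetonitrile at B3LYP-D3(BJ)/def2-SVP, in electronic energy, moves the barrier, counted from the reactant at its lowest located minimum, by 0.4 kcal/mol, which counts as about the same. For the other medium, going from the gas phase to a conductor-like polarizable continuum model of toluene at B3LYP-D3(BJ)/def2-SVP, in electronic energy, moves the barrier, counted from the reactant at its lowest located minimum, by 0.0 kcal/mol, which counts as about the same, and going from the gas phase to the SMD (solvation model based on density) continuum model of toluene at B3LYP-D3(BJ)/def2-SVP, in electronic energy, moves the barrier, counted from the reactant at its lowest located minimum, by 0.4 kcal/mol, which counts as about the same.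

B: Where does the step lead?

A: The path shows a reaction energy of 11.0 kcal/mol in electronic energy between the minima at the two ends of the path at B3LYP-D3(BJ)/def2-SVP in the gas phase. The step carries a reaction energy of 16.9 kcal/mol in electronic energy between the minima at the two ends of the path at ωB97M-V/def2-TZVP//B3LYP-D3(BJ)/def2-SVP in the gas phase. The fragments give a reaction energy of 21.1 kcal/mol in electronic energy between the separate, relaxed molecules of the two sides at ωB97M-V/def2-TZVP//B3LYP-D3(BJ)/def2-SVP in the gas phase. The blind forecast of 12.0 kcal/mol for the reaction energy in electronic energy between the separate, relaxed molecules of the two sides at ωB97M-V/def2-TZVP//B3LYP-D3(BJ)/def2-SVP in the gas phase came out 9.1 kcal/mol too low.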